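Let us begin with what we have drawn on the board: `CC1=CN([C@@H]2O[C@@](CO)([C:1]#[CH:6])[C@@H](O)[C@@H]2O)C(=O)N[C@@H]1O.C1CCC([N:5]=[N+:7]=[N-:3])CC1>>CC1=CN([C@@H]2O[C@@](CO)([c:1]3[cH:6][n:5](C4CCCCC4)[n:7][n:3]3)[C@@H](O)[C@@H]2O)C(=O)N[C@@H]1O`. On the left stands the substrate, which has a five-membered ring holding one oxygen. The alkyne sits on a quaternary carbon of that ring, and the same carbon bears a hydroxymethyl group. C1 is the inner alkyne carbon, joined to the quaternary carbon, and C6 is the terminal carbon with its hydrogen. Beside it we have the cyclohexyl azide, in which N5 bears the cyclohexyl ring, N7 is the central nitrogen and N3 is the terminal one. On the right, C6-N5 and C1-N3 are new bonds, so two bonds form. The product has gained a second five-membered ring.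

The reaction is a cycloaddition of an azide to a terminal alkyne that gives the 1,4-triazole.

Before any numbers, let us hear somebody who reasoned from the drawing. The forecaster saw the structures, the changing bonds, the method and the questions, but no number. The forecaster reasoned that the alkyne had no strongly withdrawing group, so much of the barrier should be the cost of distorting both partners. It thought the oxygen-bearing carbons near the alkyne would pull electrons only weakly. The forecaster expected the slim terminal nitrogen to approach the side of the quaternary carbon, and it expected the cyclohexyl nitrogen to meet the open end of the alkyne. It expected attraction between the partners to bring the barrier down somewhat.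

The forecaster pictured both forming bonds as long at the saddle point, and it expected them to differ only mildly. It reasoned that the terminal nitrogen would be free to advance further, and that C1 could better support developing charge. It expected C1-N3 to be the shorter bond, and it thought the cyclohexyl group would hold N5 back from C6.

Now we turn to the calculation. A neural network potential named OrbMol v2 provided both energies and geometries. The potential imitates ωB97M-V/def2-TZVPD. A small network trained on related steps at the potential's target DFT level corrected geometries and energies alike. Values are gas-phase electronic energy, counted from the isolated molecules.

How high is the climb? The calculation gives the step a 17.3 kcal/mol barrier. The blind forecast of 21.0 kcal/mol for the barrier lay 3.7 kcal/mol too high. Setting the two sides of the board next to each other, we write down a reaction energy of -80.0 kcal/mol between the separate, relaxed molecules of both sides. One starting conformer stands behind the barrier.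

Next we look at the bonds themselves. GFN2-xTB provided charges and Wiberg bond orders. We write up a C6-C1 bond order of 2.59 in the transition structure, an N5-N7 bond order of 1.53 and an N7-N3 bond order of 2.02. Beside them we note a C6-N5 bond order of 0.24 and a C1-N3 bond order of 0.26.

On the right-hand side of the board, the product has C6-N5 of length 1.35 Å in the path's last minimum and C1-N3 at 1.36 Å at the end of the path.

And the distances at the transition state? The computed structure shows C6-N5 of length 2.17 Å in the transition state. The guess of 2.21 Å for C6-N5 was 0.04 Å too long. For the bond at the other end of the alkyne we find C1-N3 of length 2.15 Å in the transition structure. The forecast of 2.10 Å for C1-N3 proved 0.05 Å too short. The drawing leaves out a hydrogen bond from a hydroxyl hydrogen to N3, present at all three points.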